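The reactant is a six-membered ring holding two nitrogen atoms, two double bonds and one ring carbon that carries a hydroxyl group; the products are an open chain of alternating carbon and nitrogen atoms ending in that hydroxyl group, and ethyne. The whole step is `[N:5]1=[CH:8][NH:9][CH:10]=[CH:3][CH:6]1[OH:1]>>[H]/[N:9]=[CH:8]/[N:5]=[CH:6]\[OH:1].[CH:10]#[CH:3]`. Two ring bonds break, C6-C3 and N9-C10, and the two-carbon unit leaves the ring. For the far side of the step, at the product end of the path the product molecules lie side by side in one complex.

Reactant end of the path, transition state, product end: in that order, the Wiberg orders (IAO basis, at B3LYP-D3(BJ)/def2-SVP) of the bonds that change: C6-C3 1.00, 0.34, 0.00; N9-C10 1.12, 0.36, 0.00; C6-N5 0.99, 1.36, 1.58; C6-O1 0.94, 1.16, 1.28; C8-N5 1.79, 1.43, 1.20; N9-C8 1.14, 1.48, 1.76; C10-C3 1.79, 2.49, 2.97. Over the bonds that form or break (C6-C3 and N9-C10), and not over those that only change their order, the synchronicity at the transition state comes to 0.99; at 1 all of them would have gone through the same share of their change in bond order.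

Atom by atom, the IAO charge, at B3LYP-D3(BJ)/def2-SVP, in e at the reactant end of the path, the transition state, the product end: C6 0.19, 0.27, 0.29; N5 -0.35, -0.35, -0.40; C8 0.10, 0.13, 0.16; N9 -0.29, -0.46, -0.47; C10 -0.05, -0.11, -0.19; C3 -0.23, -0.24, -0.19; O1 -0.53, -0.46, -0.44. N9 is the ring nitrogen that bears a hydrogen; in the drawing it stands between the alkene carbon C10 and the amidine carbon C8, and in the chain it is the terminal imine nitrogen. In the calculation, among the labelled atoms N9 has become more negative by 0.17 e on the way to the transition state, more than any other. Of the whole shift in charge on the labelled atoms the larger part lies before the transition state. Of the two changing bonds at N9, the one to C10 breaks and the one to C8 is drawn single in the ring and double in the chain. Added up over the changing bonds that end at one atom, the Wiberg orders at the reactant end of the path, at the transition state and at the product end come to: N9 (N9-C10 and N9-C8): 2.26, 1.84, 1.76, at the transition state neither lowest nor highest by as much as 0.10.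

For the opening of the ring at C6 and N9, with ethyne set free, the computed path has a barrier in electronic energy above the minimum at the reactant end of the path at ωB97M-V/def2-TZVP//B3LYP-D3(BJ)/def2-SVP in the gas phase that comes to 76.3 kcal/mol.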